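The bonds to make and to break stand in `COC(=O)c1cc[c:1]([O:7]/[C:8](C(F)(F)F)=[N:9]/C)cc1>>COC(=O)c1cc[c:1]([N:9](C)[C:8](C(F)(F)F)=[O:7])cc1`: C1-N9 forms and C1-O7 breaks.

The step drawn here, read from left to right, is a Chapman rearrangement.

What is the molecule on the left? It is an aryl imidate. C1, a carbon of a benzene ring, carries O7, and O7 is joined to C8. C8 bears a trifluoromethyl group and a double bond to N9, and N9 bears a methyl group.

What is the molecule on the right? It is a trifluoroacetamide with an aryl group and a methyl group on its nitrogen. The ring carbon C1 carries N9 here, and N9 has three carbon neighbours: C1, C8 and the methyl carbon. C8 bears the trifluoromethyl group and a double bond to O7, and O7 has no other partner.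

What becomes of the link between O7, C8 and N9? Two of the drawn bonds change their order without breaking. O7-C8 rises to a double bond. C8-N9 drops to a single bond.

What else sits at the reacting atoms? C1 has two ring carbons as neighbours, and each of these bears a hydrogen. The ring carbon para to C1 carries a methyl ester group. C8 has no hydrogen on either side of the arrow, and neither O7 nor N9 has one.

A reaction energy is the difference between the reactant and the product, each at its lowest located minimum; both levels are run on one set of geometries, from B3LYP-D3(BJ)/def2-SVP; the comparison is of electronic energies in the gas phase.

This step's reaction energy reads -20.8 kcal/mol at B3LYP-D3(BJ)/def2-SVP and -20.2 kcal/mol at B3LYP-D3(BJ)/def2-TZVP, a shift of +0.6 kcal/mol.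

In this class, with 151 steps counted, the shift has its median at +1.0 kcal/mol; +0.2 kcal/mol to +1.6 kcal/mol holds eight of ten; this step, one of those counted, lies inside that span.

With a further step of this class in hand, the reaction energy at B3LYP-D3(BJ)/def2-TZVP is estimated as the one at B3LYP-D3(BJ)/def2-SVP plus 1.0 kcal/mol, with a margin of 0.8 kcal/mol, as far as that span reaches from the median; such a margin covers the move from one level to the other and says nothing of the error left at the second.

For this step the rule yields -20.8 kcal/mol plus 1.0 kcal/mol, that is -19.8 kcal/mol; the calculation at B3LYP-D3(BJ)/def2-TZVP has -20.2 kcal/mol; the two values lie 0.4 kcal/mol apart, inside the margin.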